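What could the forecaster see? The structures, the list of bonds that change, and the question. No energy, no length, no optimised geometry. I start from the same place.

The reactant is `C[C@H:3](/[C:9](N)=[NH+:6]\[CH2-:1])[CH2:7]O`. C1 is a methylene carbon with a formal negative charge. It hangs on N6, which carries the formal positive charge. N6 is doubly bonded to C9, C9 bears an amino group, and C9 is bonded to C3. C3 carries a methyl group and C7, the hydroxymethyl carbon. The product is `C/[CH:3]=[C:9](\N)[NH:6][CH2:1][CH2:7]O`. I compare the two drawings. C7-C3 breaks. C7-C1 forms. C7 moves along the chain and takes its hydroxyl group with it. In the drawn product both formal charges are gone.

Now the forecast. The forecaster pictured C1 as an internal nucleophile that would attack C7. It reasoned that the electron pair left on C3 would flow toward C9 and N6. The forecaster thought a strong nucleophile, a delocalised charge on C3 and the loss of charge separation should all help the barrier. It reasoned that the cyclic array would give C7 a poor line of attack, so the barrier was expected to stay away from the smallest values. The forecaster assumed a strongly exothermic step, so the transition state should look like the reactant. The old bond was expected to be stretched only somewhat, and the new bond should still be the longer of the two. To the forecaster that meant an early transition state.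

On to the calculation, geometry before energy. I take the new bond. The optimised saddle point has C7-C1 at 2.53 Å at the transition state. The forecast of 2.30 Å for C7-C1 came out 0.23 Å too short. For scale, the finished bond is C7-C1 at 1.53 Å at the product end of the path.

Next the old bond. It starts as C7-C3 at 1.54 Å at the reactant end of the path. At the saddle point I find C7-C3 at 2.25 Å at the transition state. For this length, the forecast of 2.10 Å for C7-C3 came out 0.15 Å too short, which counts as a hit.

How high is the climb? A convention is needed: the level is M06-2X/def2-TZVP//B3LYP-D3(BJ)/def2-SVP in the gas phase and the energies are given in electronic energy, unless something else is named; a barrier is counted from the minimum at the reactant end of the path. The computed path shows a barrier in electronic energy above the minimum at the reactant end of the path at M06-2X/def2-TZVP//B3LYP-D3(BJ)/def2-SVP in the gas phase that comes to 46.4 kcal/mol. The blind forecast of 24.0 kcal/mol for the barrier in electronic energy above the minimum at the reactant end of the path at M06-2X/def2-TZVP//B3LYP-D3(BJ)/def2-SVP in the gas phase came out 22.4 kcal/mol too low. The two ends of the path are separated by a reaction energy of -36.7 kcal/mol in electronic energy between the minima at the two ends of the path at M06-2X/def2-TZVP//B3LYP-D3(BJ)/def2-SVP in the gas phase.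

Where on the path does the saddle point lie? I need bond orders, and by bond order is meant the Wiberg bond order in the IAO basis, by charge the IAO charge, at B3LYP-D3(BJ)/def2-SVP. The migrating carbon has C7-C1 with a bond order of 0.37 at the transition state and C7-C3 with a bond order of 0.43. In terms of progress, C7-C1 has covered 36% of the way to its product bond order, and C7-C3 has covered 56% of the way to its product bond order. Over both bonds, the two forming and breaking bonds have made 46% of their change in bond order on average. As to position, the blind forecast that the transition state would be early does not hold: this is a central transition state.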